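Groups as drawn in `Cl[C:7]1=[CH:1][CH:9]=[CH:4]C1.N#C[C:5]#[CH:6]>>N#C[C:5]1=[CH:6][C@@H:4]2C[C@@:7]1(Cl)[CH:1]=[CH:9]2`: chlorine sits right on C7, the cyano group right on C5, and C1, C4, C6 and C9 each carry one hydrogen. The first molecule is a cyclopentadiene, a five-membered ring with double bonds C7-C1 and C9-C4, the single bond C1-C9 between them, and a methylene linking C4 and C7. The second is cyanoacetylene, with the triple bond C5-C6 between its cyano-bearing carbon and its hydrogen-bearing end.

C7 bonds to C5 and C4 bonds to C6: these two new bonds close a six-membered ring of C7, C5, C6, C4, C9 and C1. In that ring C1-C9 rises to a double bond, C7-C1 and C9-C4 each drop to a single bond, and C5-C6 drops to a double bond. In the product, C7 is a saturated carbon bearing chlorine, C4 is a saturated carbon bearing hydrogen, and the methylene spans these two atoms across the new ring.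

The numbers of 36 reactions of our own computing, each, as drawn, a Diels-Alder reaction with an alkyne as the dienophile, stand together on a card (a summary in numbers, counted over reactions of one class) of this reaction's class; they all pair cyanoacetylene or dicyanoacetylene with a cyclopentadiene or a furan that bears one group, or with a 1,3-butadiene that bears one or two groups; in all they have 10 to 11 non-hydrogen atoms. Energies are electronic energies at ωB97M-V/def2-TZVP//B3LYP-D3(BJ)/def2-SVP in the gas phase; a barrier counts from the separated molecules. Half of the card's barriers lie under 17.5 kcal/mol, half over it; the middle eight tenths reach from 15.7 kcal/mol to 22.2 kcal/mol. With each member left out in turn, the median of the others misses its barrier by 2.0 kcal/mol on the mean and comes within two kcal/mol for 64% of them. For this reaction the estimate, the median of the other members, is 17.5 kcal/mol. For this reaction the calculation gives a barrier of 17.2 kcal/mol. Held against the range that eight in ten of the card's barriers fill, this barrier lies inside it. By 0.3 kcal/mol the estimate is too high: a miss smaller than the card's mean error, 2.0 kcal/mol. The two forming bonds go by length on the card: the shorter of each reaction with the shorter ones, the longer with the longer; at the saddle point, for the shorter forming bond (C4-C6 here) the card's middle eight tenths run from 1.97 Å to 2.21 Å, the card's estimate is 2.07 Å, the calculated length 2.01 Å; for the longer forming bond (C7-C5 here) the card's middle eight tenths run from 2.37 Å to 2.76 Å, the card's estimate is 2.50 Å, the calculated length 2.64 Å.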